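The bonds to make in `c1ccc([N+:2](=[CH2:3])[O-:7])cc1.NC(=O)[CH:9]=[CH2:1]>>NC(=O)[C@H:9]1[O:7][N:2](c2ccccc2)[CH2:3][CH2:1]1` are C3-C1, between the two methylene carbons, and O7-C9, between the nitrone oxygen and the carbon bearing the carbamoyl group. The step drawn here, read from left to right, is a 1,3-dipolar cycloaddition of a nitrone to an alkene. On the left stands the nitrone `[CH2:3]=[N+:2]([O-:7])c1ccccc1`. Its C3 is a methylene end, double-bonded to N2, and N2 carries a phenyl ring and O7. As drawn, N2 has a formal positive charge and O7 a formal negative one. Its partner is acrylamide, `[CH2:1]=[CH:9]C(N)=O`, with a terminal methylene at C1, double-bonded to C9. C9 carries the carbamoyl group and one hydrogen. On the right stands a single molecule, the isoxazolidine `NC(=O)[C@@H:9]1[CH2:1][CH2:3][N:2](c2ccccc2)[O:7]1`. Its five-membered ring runs O7, N2, C3, C1, C9 and back to O7. Two double bonds are gone from the left side: C3-N2 drops to a single bond, and C1-C9 drops to a single bond. The formal charges on N2 and O7 are gone as well. C9 is a stereocentre in the product, drawn as one configuration, and holds a hydrogen, the carbamoyl group, O7 and C1.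

By reaction energy is meant the difference between the separate, relaxed molecules of the two sides; electronic energies in the gas phase are used throughout; the geometries come from B3LYP-D3(BJ)/def2-SVP and stay the same at both levels. This step's reaction energy reads -39.9 kcal/mol at B3LYP-D3(BJ)/def2-SVP and -31.6 kcal/mol at B3LYP-D3(BJ)/def2-TZVP; the shift is +8.3 kcal/mol. In this class, with 482 steps counted, the median shift is +7.3 kcal/mol, with eight of ten between +6.2 kcal/mol and +8.4 kcal/mol; this step, one of those counted, lies inside that span. For a further step of this class, the reaction energy at B3LYP-D3(BJ)/def2-TZVP is estimated as the one at B3LYP-D3(BJ)/def2-SVP plus 7.3 kcal/mol, with a margin of 1.1 kcal/mol, as far as that span reaches from the median; what the margin covers is the shift's spread among the counted steps, not the error of either level. This step by the rule: -39.9 kcal/mol plus 7.3 kcal/mol comes to -32.6 kcal/mol, where B3LYP-D3(BJ)/def2-TZVP gives -31.6 kcal/mol; the two values lie 1.0 kcal/mol apart, inside the margin.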